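Two bonds have to break in `C[C:8]1=[C:9](c2c(F)c(F)c(F)c(F)c2F)[C@@H:6]2CC[C@H:4]1[C:2]2=[O:7]>>C[C:8]1=[CH:4]CC[CH:6]=[C:9]1c1c(F)c(F)c(F)c(F)c1F.[C-:2]#[O+:7]`: C6-C2 and C4-C2, and no bond has to be made between atoms that start apart. The starting material is a ketone. Its carbonyl carbon C2 is double-bonded to O7 and has C4 and C6 as its only other neighbours. C4 and C6 each carry one hydrogen and one methylene group, and those two methylene groups are bonded to each other. C4 is also bonded to C8, and C6 to C9, while C8 and C9 share the one carbon-carbon double bond of the starting material. C8 carries a methyl group, and C9 carries a pentafluorophenyl ring, with fluorine on all five free positions of that ring. That places the methyl group one atom away from C4 and the fluorinated ring one atom away from C6. C2 leaves with O7 as a separate molecule of carbon monoxide, and C2-O7 rises to a triple bond. In the ring left behind, C8-C4 and C6-C9 each rise to a double bond and C9-C8 drops to a single bond. C4 and C6 now each bear one hydrogen and a double bond, with the two new double bonds joined through C8 and C9. As drawn, this reaction is a cheletropic loss of carbon monoxide from a cyclic ketone to a diene; a card (the numbers of one class's reactions, counted together) of that class is counted over 53 such reactions that we have computed ourselves; they all start from a norborn-2-en-7-one with hydrogen or a methoxy, methoxycarbonyl, methyl, phenyl or trifluoromethyl group on a double-bond carbon of the ring; their size: 14 to 20 non-hydrogen atoms in all. From member to member of the card the group on the other double-bond carbon changes. Energies are electronic energies at ωB97M-V/def2-TZVP//B3LYP-D3(BJ)/def2-SVP in the gas phase; a barrier counts from the minimum at the reactant end of the path. Half of the card's barriers lie under 37.9 kcal/mol, half over it; the middle eight tenths reach from 36.0 kcal/mol to 39.9 kcal/mol. With each member left out in turn, the median of the others misses its barrier by 1.2 kcal/mol on the mean and comes within two kcal/mol for 81% of them. Without this reaction in the count the card's median, its estimate, is 37.9 kcal/mol. Computed for this reaction itself, the barrier is 40.3 kcal/mol. Of the card's barriers eight in ten fill a range, and this one lies over its upper end. Estimate and calculation lie 2.4 kcal/mol apart, the estimate too low; on the mean the card errs by 1.2 kcal/mol, so this miss is the larger. Of the two breaking bonds the card counts, in each reaction, the shorter and the longer; at the saddle point, in eight of ten of the card's reactions the shorter breaking bond (C4-C2 here) measures between 2.03 Å and 2.10 Å; the card's estimate is 2.07 Å, the calculated length 2.11 Å; in eight of ten of the card's reactions the longer breaking bond (C6-C2 here) measures between 2.11 Å and 2.23 Å; the card's estimate is 2.14 Å, the calculated length 2.12 Å.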